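`C[C@:4]1([CH:5]=O)[CH:6]=[CH:7][CH:1]=[C:2]1C=O>>C[C:4]1=[C:2](C=O)[CH:1]=[CH:7][C@@H:6]1[CH:5]=O`

`C[C@@:4]1([CH:5]=O)[CH:6]=[CH:7][CH:1]=[C:2]1Cl>>C[C:4]1=[C:2](Cl)[CH:1]=[CH:7][C@H:6]1[CH:5]=O`

Read from left to right, both reactions drawn here are of one class: each is a [1,5]-sigmatropic shift of an acyl group around a cyclopentadiene ring.

The two reactants differ at C2: the formyl member carries a formyl group there, the chloro member a chlorine atom. Each reactant is a cyclopentadiene whose five ring atoms run C4, C6, C7, C1, C2 and back to C4. C4 is the saturated ring atom and bears a methyl group and a formyl group whose carbon is C5; C6, C7 and C1 each carry a hydrogen. In both reactions the C5-C6 bond forms and the C5-C4 bond breaks, so the formyl group that holds C5 passes from C4 to its ring neighbour C6. C4-C2 rises to a double bond, and C7-C1 rises to a double bond. C6-C7 drops to a single bond, and C1-C2 drops to a single bond. The group that varies stands on C2, an atom bonded to C4, which loses its bond to C5; by way of C4, C2 lies two bonds from C6. Each product is a cyclopentadiene again, with the methyl group on C4, the varied group on C2, and a hydrogen and the formyl group of C5 on the saturated ring atom C6.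

A gap is called only where it is larger than 1.0 kcal/mol; all barriers here are electronic energies from one level, B3LYP-D3(BJ)/def2-SVP; the two barriers have the same kind of zero: the reactant at its lowest located minimum; the geometries come from the gas phase for both media. The formyl member's barrier stands at 14.5 kcal/mol and the chloro member's at 14.0 kcal/mol in the gas phase: the two lie 0.5 kcal/mol apart, too close to call. The formyl member comes to a barrier of 15.9 kcal/mol in a conductor-like polarizable continuum model of acetonitrile, the chloro member to one of 14.3 kcal/mol, a gap of 1.6 kcal/mol with the chloro member as the lower. With the change of medium the formyl member's barrier moves by +1.4 kcal/mol and the chloro member's by +0.3 kcal/mol; taken as the chloro member's barrier less the formyl member's, the gap is -0.5 kcal/mol in the gas phase and -1.6 kcal/mol in the conductor-like model of acetonitrile, a move of 1.1 kcal/mol. Over 119 counted pairs, made of 98 reactions of this class, the median size of a barrier's move is 0.4 kcal/mol, that of a gap's move 0.3 kcal/mol; 0.7 kcal/mol or less is the move of eight gaps in ten; 33 of the pairs have a gap that is called in the gas phase: in the conductor-like model of acetonitrile the order is kept in 28 of these, turned round in none and too close to call in 5; the class's count takes in this pair too. As for a further pair of this class, the gap in the conductor-like model of acetonitrile is estimated as the gap in the gas phase, plus or minus 0.7 kcal/mol in eight cases of ten; against a gap's 0.3 kcal/mol, a barrier's own median move is 0.4 kcal/mol: more, but not twice as much; these numbers are on the change of medium alone, not on how true the continuum model is. This pair's own move of the gap, 1.1 kcal/mol, lies beyond the 0.7 kcal/mol that covers eight cases of ten; in the gas phase the two are too close to call; in the conductor-like model of acetonitrile the chloro member has the lower barrier.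

How often such an estimate holds was counted on some computed cases of the class; for further cases it may hold less often.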